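Which groups sit at the reacting atoms? In `CC(C)(C)c1cc[c:7]([N:4]=[N+:2]=[N-:9])[n:6]n1`, C7 belongs to a six-membered ring with two adjacent nitrogens and carries the azide chain N4, N2, N9. N6 is the ring nitrogen next to C7, and it is also bonded to the second ring nitrogen. A tert-butyl group sits on the ring carbon bonded to that second ring nitrogen, two ring bonds from N6. The product is `CC(C)(C)c1cc[c:7]2[n:4][n:2][n:9][n:6]2n1`.

The step drawn here, read from left to right, is an azide-tetrazole ring closure.

Which atoms of the reactant carry formal charges? N2 is drawn with a plus charge and N9 with a minus charge. N9 is the end of the chain, bonded to N2 alone. The product is drawn with no formal charges.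

Which bonds are new, and which are gone? N6-N9 forms, and no bond is gone.

What does the new bond close? It closes a five-membered ring of C7, N4, N2, N9 and N6, fused to the six-membered ring along C7-N6. On the product side, N9 has two neighbours, N2 and N6. N6 has three neighbours, C7, N9 and the second ring nitrogen, and it stands in both rings.

Each reaction energy is taken between the reactant and the product, each at its lowest located minimum; the energies are electronic, in the gas phase; both levels are run on one set of geometries, from B3LYP-D3(BJ)/def2-SVP.

The reaction energy of this step is -5.3 kcal/mol at B3LYP/def2-SVP, -6.0 kcal/mol at B3LYP-D3(BJ)/def2-SVP; that is a shift of -0.7 kcal/mol.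

For this class (401 counted steps), the same change of level shifts the reaction energy by -0.8 kcal/mol in the median, by -1.2 kcal/mol to -0.3 kcal/mol in eight of ten; among those counted, this step lies inside that span.

With a further step of this class in hand, the reaction energy at B3LYP-D3(BJ)/def2-SVP is estimated as the one at B3LYP/def2-SVP less 0.8 kcal/mol, give or take 0.5 kcal/mol (how far the span above reaches from its median); the margin is on the shift between the two levels alone, not on how accurate either level is.

On this step: -5.3 kcal/mol less 0.8 kcal/mol gives -6.1 kcal/mol, where B3LYP-D3(BJ)/def2-SVP gives -6.0 kcal/mol; 0.1 kcal/mol apart, inside the margin.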